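What barrier does each level of theory give for the step drawn below, all on one set of optimised structures, and how far does each number lie from that of the level that produced those structures?

In `C[CH2:5][OH:9].COC[C:6](C(F)F)=[O:8]>>C[CH:5]=[O:9].COC[C@@H:6](C(F)F)[OH:8]`, the carbonyl carbon C6 carries a difluoromethyl group and a methoxymethyl group and is double-bonded to O8, while C5 on the other side carries a methyl group, a second hydrogen, the former H5 and the hydroxyl oxygen O9, which in turn holds H9. The step drawn here, read from left to right, is an uncatalysed transfer of two hydrogens from an alcohol to a carbonyl group. Reading the two sides against each other, H5 passes from C5 to C6 and H9 passes from O9 to O8. The bonds H5-C6 and H9-O8 form; H5-C5 and O9-H9 break. C5-O9 rises to a double bond, and C6-O8 drops to a single bond.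

The saddle point and the minima on both sides were optimised at B3LYP-D3(BJ)/def2-SVP, and every other level in this answer is a single point on those geometries. Here the level is B3LYP-D3(BJ)/def2-SVP in the gas phase, energies are told in electronic energy and a barrier is measured from the separated molecules, save where something else is named. How high does the saddle point lie for the level that produced it? What do the five other levels yield on the same structures?

The geometry's own level comes first, and the calculation yields a barrier of 15.4 kcal/mol at B3LYP-D3(BJ)/def2-SVP in the gas phase, in electronic energy, above the separated molecules. With a different basis set, the same geometries yield a barrier of 19.4 kcal/mol at B3LYP-D3(BJ)/6-31G(d)//B3LYP-D3(BJ)/def2-SVP in the gas phase, in electronic energy, above the separated molecules. With the first basis set again and another functional, the result is a barrier of 18.9 kcal/mol at ωB97X-D/def2-SVP//B3LYP-D3(BJ)/def2-SVP in the gas phase, in electronic energy, above the separated molecules. The three remaining levels share one basis set. The first of them yields a barrier of 18.6 kcal/mol at PBE0-D3(BJ)/def2-TZVP//B3LYP-D3(BJ)/def2-SVP in the gas phase, in electronic energy, above the separated molecules. The second yields a barrier of 24.1 kcal/mol at M06-2X/def2-TZVP//B3LYP-D3(BJ)/def2-SVP in the gas phase, in electronic energy, above the separated molecules. The third yields a barrier of 25.1 kcal/mol at ωB97M-V/def2-TZVP//B3LYP-D3(BJ)/def2-SVP in the gas phase, in electronic energy, above the separated molecules.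

What energy lies between the two sides of the drawn reaction? In the same order of levels, the calculation yields a -7.4 kcal/mol reaction energy at B3LYP-D3(BJ)/def2-SVP in the gas phase, in electronic energy, between the separate, relaxed molecules of the two sides and a -6.6 kcal/mol reaction energy at B3LYP-D3(BJ)/6-31G(d)//B3LYP-D3(BJ)/def2-SVP in the gas phase, in electronic energy, between the separate, relaxed molecules of the two sides. Next stand a -7.6 kcal/mol reaction energy at ωB97X-D/def2-SVP//B3LYP-D3(BJ)/def2-SVP in the gas phase, in electronic energy, between the separate, relaxed molecules of the two sides and a -6.7 kcal/mol reaction energy at PBE0-D3(BJ)/def2-TZVP//B3LYP-D3(BJ)/def2-SVP in the gas phase, in electronic energy, between the separate, relaxed molecules of the two sides. The remaining two are a -7.5 kcal/mol reaction energy at M06-2X/def2-TZVP//B3LYP-D3(BJ)/def2-SVP in the gas phase, in electronic energy, between the separate, relaxed molecules of the two sides and a -7.3 kcal/mol reaction energy at ωB97M-V/def2-TZVP//B3LYP-D3(BJ)/def2-SVP in the gas phase, in electronic energy, between the separate, relaxed molecules of the two sides.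

How far does each of the five single-point barriers lie from that of the geometry's own level? Taking the levels in the same order, with B3LYP-D3(BJ)/def2-SVP as the reference, B3LYP-D3(BJ)/6-31G(d)//B3LYP-D3(BJ)/def2-SVP gives a barrier, counted from the separated molecules, that is 4.0 kcal/mol higher, in electronic energy in the gas phase. Next, with B3LYP-D3(BJ)/def2-SVP as the reference, ωB97X-D/def2-SVP//B3LYP-D3(BJ)/def2-SVP gives a barrier, counted from the separated molecules, that is 3.5 kcal/mol higher, in electronic energy in the gas phase. For the first of the three levels that share a basis set, with B3LYP-D3(BJ)/def2-SVP as the reference, PBE0-D3(BJ)/def2-TZVP//B3LYP-D3(BJ)/def2-SVP gives a barrier, counted from the separated molecules, that is 3.2 kcal/mol higher, in electronic energy in the gas phase. For the second of them, with B3LYP-D3(BJ)/def2-SVP as the reference, M06-2X/def2-TZVP//B3LYP-D3(BJ)/def2-SVP gives a barrier, counted from the separated molecules, that is 8.7 kcal/mol higher, in electronic energy in the gas phase. For the third, with B3LYP-D3(BJ)/def2-SVP as the reference, ωB97M-V/def2-TZVP//B3LYP-D3(BJ)/def2-SVP gives a barrier, counted from the separated molecules, that is 9.7 kcal/mol higher, in electronic energy in the gas phase.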